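The question is how high the barrier of the step `Fc1c(F)c(F)c([C@@H:8]([CH2:7][CH:6]=[CH2:3])[CH:5]=[CH2:2])c(F)c1F>>Fc1c(F)c(F)c(/[CH:8]=[CH:5]/[CH2:2][CH2:3][CH:6]=[CH2:7])c(F)c1F` lies and what its transition state looks like.

The forecaster pictured the six chain carbons at the transition state as two loosely coupled allyl fragments, with C8 carrying partial radical character.

The step drawn here, read from left to right, is a Cope rearrangement.

The structures show what has to change. In the reactant, C8 carries the pentafluorophenyl ring and is also bonded to C7 and C5. From C8 one arm runs through C7 and C6 to C3, and a second arm runs through C5 to C2. The arms end in the double bonds C3-C6 and C5-C2. Six carbons thus take part, in the order C3, C6, C7, C8, C5, C2 along the chain. The ring carries five fluorine atoms, and its own bonds stay as drawn on both sides. C7-C8 breaks and C3-C2 forms, so the two alkene ends become joined. C3-C6 drops to a single bond, and C6-C7 rises to a double bond. C5-C2 drops to a single bond, and C8-C5 rises to a double bond. The product carries the ring on C8, now part of a double bond, and ends in a terminal double bond at C6-C7.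

The forecaster reasoned that the fluorinated ring should stabilise a radical centre at C8 by delocalisation. It judged that this help should bring the barrier below that of an unsubstituted diene. It expected the ring to stand in conjugation with the new C8-C5 double bond, and it reasoned that the step should run clearly downhill. A downhill step should favour a smaller barrier as well. The forecaster reasoned that the group on the breaking bond should make the transition state somewhat dissociative. It assumed that the forming bond would have no comparable help. It expected C7-C8 to be the longer of the two partial bonds and C3-C2 the shorter one. Both would still be of intermediate length, and the forecaster concluded that the transition state should be central.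

Now to the calculation. For the energies that follow, unless the sentence names something else, read every energy as free energy (low modes after Grimme, 1 M) at ωB97M-V/def2-TZVP on geometries from B3LYP-D3(BJ)/def2-SVP in the gas phase and every barrier as measured from the reactant at its lowest located minimum. The computed step has a -1.7 kcal/mol reaction energy at ωB97M-V/def2-TZVP//B3LYP-D3(BJ)/def2-SVP in the gas phase, in free energy (low modes after Grimme, 1 M), between the reactant and the product, each at its lowest located minimum. The climb from the reactant comes out as a barrier of 37.0 kcal/mol at ωB97M-V/def2-TZVP//B3LYP-D3(BJ)/def2-SVP in the gas phase, in free energy (low modes after Grimme, 1 M), above the reactant at its lowest located minimum. The blind forecast of 30.5 kcal/mol for the barrier in free energy (low modes after Grimme, 1 M) above the reactant at its lowest located minimum at ωB97M-V/def2-TZVP//B3LYP-D3(BJ)/def2-SVP in the gas phase proved 6.5 kcal/mol too low.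

The transition state is a ring of six atoms in the chair form, with a single imaginary frequency of 477i cm-1, and along the path the bonds change in one stage.

Take the forming bond, where the optimised structure has a C3-C2 distance of 2.20 Å at the transition state, and the path ends with a C3-C2 distance of 1.55 Å at the product end of the path. The blind forecast of 2.05 Å for C3-C2 at the transition state proved 0.15 Å too short, which counts as a hit.

The path opens with a C7-C8 distance of 1.55 Å at the reactant end of the path for the breaking bond, and the transition state has a C7-C8 distance of 2.13 Å at the transition state. The forecast of 2.30 Å for C7-C8 proved 0.17 Å too long.

Set side by side, C3-C2 at the transition state, 2.20 Å, is longer than C7-C8, 2.13 Å. The forecaster's guess that C7-C8 would be the longer of the two did not hold. The motion across the saddle point involves both bonds: of the stretching of the two forming and breaking bonds in the imaginary mode, C3-C2 makes up 55%, and of the stretching of the two forming and breaking bonds in the imaginary mode, C7-C8 makes up 45%.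

To follow the bonds from one end of the path to the other, by bond order is meant the Wiberg bond order in the IAO basis, by charge the IAO charge, at B3LYP-D3(BJ)/def2-SVP. The two bonds that form and break stand as C3-C2 with a bond order of 0.39 at the transition state and C7-C8 with a bond order of 0.44. The unit around C6 shows C6-C7 with a bond order of 1.43 and C3-C6 with a bond order of 1.49. The unit around C5 shows C8-C5 with a bond order of 1.35 and C5-C2 with a bond order of 1.51.

In terms of progress, C3-C2 has made 40% of its change in bond order, and C7-C8 has made 54% of its change in bond order. The pair has a synchronicity of 0.84 at the transition state, and the two forming and breaking bonds have made 47% of their change in bond order on average at the transition state. The blind forecast that the transition state would be central holds: the saddle point is central.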